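On seeing the structures, the forecaster thought of a fragmentation in which everything would happen in a single cyclic pass. The starting molecule is `C=[CH:1]/[N:9]=[C:3](/C)[N:8](N)[CH3:6]`, and what comes out of it is `[CH2:6]=[N:8]N`, `C[C:3]#[N:9]` and `C=[CH2:1]`. Reading the drawings is enough to say what has to change. H6 sits on the methyl carbon C6 and ends up on the vinyl carbon C1. C1-H6 forms, C6-H6 breaks, N8-C3 breaks and C1-N9 breaks. C6-N8 rises to a double bond in the first fragment, and C3-N9 rises to a triple bond in the second. The atoms H6, C6, N8, C3, N9 and C1 can be traced as one closed loop through the molecule.

What did the forecaster make of the cost? The forecaster reasoned that pushing the amidine pi electrons toward a triple bond would be demanding. It reasoned that the strength of the emerging nitrile should compensate for this. The forecaster argued that the amino group on N8 would donate its lone pair into the developing double bond and would steady positive character on C6 as the hydrogen leaves. The forecaster pictured the vinyl group as a good acceptor for the hydrogen. From this it expected a barrier somewhat under that of an unactivated fragmentation of the same family. On geometry, the forecaster expected the travelling hydrogen to be roughly midway across the ring. It thought that N8-C3 would carry much of the reorganisation and should therefore be strongly lengthened yet still unsevered. The forecaster judged that all the changes would be advanced and none complete, and it concluded that the transition state would be central.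

What has to be known to begin with? Whether the saddle point really links the loop as traced. In the optimised structure the reacting atoms form a ring of six atoms, the path runs in one stage, and the saddle point carries a single imaginary frequency of 766i cm-1. Which stretches carry that mode? For the hydrogen's old bond, of the stretching of the four forming and breaking bonds in the imaginary mode, C6-H6 makes up 48%. For the heavy-atom bond that the retold reasoning dwelt on, of the stretching of the four forming and breaking bonds in the imaginary mode, N8-C3 makes up 9%.

Next, where is the hydrogen? The starting geometry has C6-H6 measuring 1.10 Å at the reactant end of the path, and the saddle point has C6-H6 measuring 1.51 Å at the transition state. The forecast of 1.35 Å for C6-H6 is 0.16 Å shorter than the calculated value. The other side of the transfer completes the question: C1-H6 at the transition state, 1.21 Å, is shorter than C6-H6, 1.51 Å.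

Then the amidine bond. The calculation starts from N8-C3 measuring 1.39 Å at the reactant end of the path and arrives at N8-C3 measuring 1.66 Å at the transition state. On that distance, the forecast of 1.95 Å for N8-C3 is 0.29 Å longer than the calculated value. The second heavy-atom bond of the loop can be set beside it: N8-C3 at the transition state, 1.66 Å, is shorter than C1-N9, 1.97 Å.

Lengths alone leave open how much bonding remains, and a definition is needed for that: the bond orders are of Wiberg's kind, in the IAO basis and the charges are IAO charges, at B3LYP-D3(BJ)/def2-SVP. For the two bonds to hydrogen, C6-H6 has covered 69% of the way to its product bond order at the transition state, and C1-H6 has covered 68% of the way to its product bond order. For the heavy-atom pair, N8-C3 has covered 42% of the way to its product bond order, and C1-N9 has covered 60% of the way to its product bond order. Over the whole set, the four forming and breaking bonds have made 60% of their change in bond order on average. As to where this puts the saddle point on the path, the blind forecast that the transition state would be central does not hold: the saddle point is late.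

Does charge gather on C6 along the way? The computed values are a charge of -0.27 e on C6 at the reactant end of the path and a charge of -0.18 e on C6 at the transition state.

What remains is the energy, and a convention must be fixed for it: what follows is electronic energy at M06-2X/def2-TZVP on geometries from B3LYP-D3(BJ)/def2-SVP in the gas phase wherever nothing else is named, with each barrier counted from the minimum at the reactant end of the path. Between the ends, the computed result is a reaction energy of 14.1 kcal/mol in electronic energy between the minima at the two ends of the path at M06-2X/def2-TZVP//B3LYP-D3(BJ)/def2-SVP in the gas phase. How high is the climb to the six-membered saddle point? The answer is a barrier in electronic energy above the minimum at the reactant end of the path at M06-2X/def2-TZVP//B3LYP-D3(BJ)/def2-SVP in the gas phase that comes to 94.8 kcal/mol. Against this figure, the blind forecast of 44.0 kcal/mol for the barrier in electronic energy above the minimum at the reactant end of the path at M06-2X/def2-TZVP//B3LYP-D3(BJ)/def2-SVP in the gas phase lies 50.8 kcal/mol under the calculated value.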